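Here is the drawing: `COc1ccc2c(c1)c(CC(N)=O)c([S@@:8]([CH2:6][CH:3]=[CH2:2])=[O:4])n2Cc1ccccc1>>[CH2:2]([O:4][S:8]c1n(Cc2ccccc2)c2ccc(cc2c1CC(=O)N)OC)[CH:3]=[CH2:6]`. The forecaster thought at once of one concerted shift in which O4 would attack C2 while C6 would let go of S8. This is a [2,3]-sigmatropic shift of an allyl sulfoxide. In the reactant S8 bears O4, the allyl group through C6, and a ring carbon of the indole, and the amide side chain sits on the neighbouring ring carbon. In the product S8 is joined to O4 by a single bond instead of a double bond, O4 is joined to C2, and the allyl double bond lies between C3 and C6 instead of C2 and C3.

The forecaster reasoned that the step should be easy because the sulfur-carbon bond should be weak and the reacting atoms should be well organised. It thought that gentle heating should be enough to scramble such a sulfoxide. The forecaster judged that the indole ring should have only a slight effect on the barrier. It reasoned that the ring nitrogen could feed density toward sulfur. That might slightly stabilise the sulfur of the product, but it could also make sulfur less eager to accept electrons from the departing allyl group. The amide side chain could hold the sulfinyl oxygen through a weak contact in the gas phase. That would steady the reactant and lift the barrier a little, since the oxygen would have to turn toward C2.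

For the transition state, the forecaster expected a stretched C6-S8 bond because sulfur bonds should be long and loose. It expected C2-O4 to be long too, in a fairly synchronous but loose array with much allyl character.

Now the calculation. Behind both geometries and energies stands OrbMol v2, a neural network potential. Throughout, barriers count from the minimum on the reactant side, as gas-phase electronic energy. The balance of the step is a reaction energy of 3.2 kcal/mol from one end of the path to the other. How high is the climb? The step has a barrier that comes to 26.5 kcal/mol. The blind forecast of 22.0 kcal/mol for the barrier lies 4.5 kcal/mol under the calculated value. The path began from a single initial conformer.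

Next, the bonds. Wiberg bond orders were computed with GFN2-xTB. Sulfur holds the allyl group by C6, with C6-S8 of length 1.83 Å at the reactant end of the path. Next comes a C6-S8 bond order of 0.33 at the saddle, beside C6-S8 measuring 2.46 Å at the saddle. The guess of 2.36 Å for C6-S8 is 0.10 Å shorter than the calculated value.

Sulfur and its oxygen show an S8-O4 bond order of 1.55. The allyl carbons show a C3-C6 bond order of 1.53 and a C2-C3 bond order of 1.41.

Oxygen's new partner is C2, with C2-O4 at 1.44 Å at the path's product end. The same bond shows a C2-O4 bond order of 0.36 in the transition structure, beside a C2-O4 separation of 1.98 Å in the transition structure. The forecast of 2.12 Å for C2-O4 is 0.14 Å longer than the calculated value. The potential mimics ωB97M-V in def2-TZVPD. To match DFT on steps of this kind, the energy of the saddle point was lowered by three tenths of a kcal/mol. The drawing leaves out a hydrogen bond from a hydrogen on nitrogen to O4, present at the start.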